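Let us start with the bonds. In `CC(=O)N/[CH:9]=[CH:8]/[O:6][CH2:2][CH:7]=[CH2:3]>>CC(=O)N[C@@H:9]([CH2:3][CH:7]=[CH2:2])[CH:8]=[O:6]` you can read off what has to happen: C9-C3 forms and O6-C2 breaks. Around these two, the drawn structures shift their double bonds. C8-O6 rises to a double bond, and so the ether oxygen ends as the oxygen of an aldehyde. C2-C7 rises to a double bond as well. C9-C8 drops to a single bond, and C7-C3 drops to a single bond.

Which atoms take part? Count them with me: C9, C8, O6, C2, C7, C3. At the saddle point the reacting atoms form a ring of six atoms, and the shape found there is a boat. The acetamide group on C9 is carried along unchanged, and C9 becomes a stereocentre in `C=CC[C@@H](C=O)NC(C)=O`.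

Now you want an energy, and that needs a convention. Here it is: barriers are counted from the reactant at its lowest located minimum; unless something else is named they are given in electronic energy, in the gas phase, at B3LYP-D3(BJ)/def2-SVP. The saddle point and the minima on both sides were optimised at that same level, and every other level is a single point on those structures.

How high is the barrier? For the geometry's own level the result is a barrier of 27.9 kcal/mol in electronic energy above the reactant at its lowest located minimum at B3LYP-D3(BJ)/def2-SVP in the gas phase. And where does the product lie? The same level yields a reaction energy of -18.2 kcal/mol in electronic energy between the separate, relaxed molecules of the two sides at B3LYP-D3(BJ)/def2-SVP in the gas phase.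

What remains when the dispersion term is left out? You then get a barrier of 31.1 kcal/mol in electronic energy above the reactant at its lowest located minimum at B3LYP/def2-SVP//B3LYP-D3(BJ)/def2-SVP in the gas phase. Said as a shift, at B3LYP-D3(BJ)/def2-SVP, in electronic energy, the D3(BJ) dispersion term lowers the barrier, counted from the reactant at its lowest located minimum, by 3.2 kcal/mol.

Next, what does the other basis set give? The single points lead to a barrier of 25.8 kcal/mol in electronic energy above the reactant at its lowest located minimum at B3LYP-D3(BJ)/def2-TZVP//B3LYP-D3(BJ)/def2-SVP in the gas phase. Against the starting level, going from B3LYP-D3(BJ)/def2-SVP to B3LYP-D3(BJ)/def2-TZVP//B3LYP-D3(BJ)/def2-SVP, in electronic energy in the gas phase, lowers the barrier, counted from the reactant at its lowest located minimum, by 2.1 kcal/mol. For the two sides of the reaction you find a reaction energy of -18.4 kcal/mol in electronic energy between the separate, relaxed molecules of the two sides at B3LYP-D3(BJ)/def2-TZVP//B3LYP-D3(BJ)/def2-SVP in the gas phase.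

One level is left. What does it make of the reaction energy? It comes out as a reaction energy of -17.5 kcal/mol in electronic energy between the separate, relaxed molecules of the two sides at M06-2X/def2-TZVP//B3LYP-D3(BJ)/def2-SVP in the gas phase. For the climb to the saddle point it gives a barrier of 36.2 kcal/mol in electronic energy above the reactant at its lowest located minimum at M06-2X/def2-TZVP//B3LYP-D3(BJ)/def2-SVP in the gas phase. And the shift? Here going from B3LYP-D3(BJ)/def2-SVP to M06-2X/def2-TZVP//B3LYP-D3(BJ)/def2-SVP, in electronic energy in the gas phase, raises the barrier, counted from the reactant at its lowest located minimum, by 8.2 kcal/mol.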